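`C/[N:4]=[C:7](\c1cccc([N+](=O)[O-])c1)[N:9]=[N+:2]=[N-:3]>>C[n:4]1[c:7](-c2cccc([N+](=O)[O-])c2)[n:9][n:2][n:3]1`

`CCC/[C:7]([N:9]=[N+:2]=[N-:3])=[N:4]\C>>CCC[c:7]1[n:9][n:2][n:3][n:4]1C`

The pair shown is made of two reactions of a single class: from left to right as drawn, an azide-tetrazole ring closure each time.

One thing separates the two structures: the group on C7, which is a 3-nitrophenyl group in the 3-nitrophenyl member and a propyl group in the propyl member. On the left-hand side of each member stands an open chain. There C7 carries a double bond to N4, which bears a methyl group, and a single bond to N9, the inner end of the azide chain N9, N2, N3. The azide is drawn with a positive formal charge on N2 and a negative one on N3. On the right-hand side of each member stands a five-membered ring of four nitrogen atoms and one carbon atom. Its atoms run C7, N9, N2, N3, N4 and back to C7, and the drawing carries no formal charge on any of them. The new bond is N4-N3, which closes the ring, and it is the one bond that forms; no bond breaks. N4-C7 and C7-N9, drawn double and single on the left-hand side, are both ring bonds on the right-hand side. The changed group stands directly on C7 on both sides, and C7 is an atom whose bonds change. In the propyl member, the first carbon of the chain is the atom bound to C7. In the 3-nitrophenyl member, a carbon of the benzene ring is bound to C7. The nitro group of that member lies further off, at the meta position of the benzene ring.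

Structures are not part of the comparison: reactants and products are the gas-phase ones in both media; for both members the reaction energy is taken between the reactant and the product, each at its lowest located minimum, right-hand side less left-hand side; two reaction energies within 1.0 kcal/mol of each other are too close to call; otherwise the more negative one is named as the lower; neither the kind of energy nor the level changes: each number is an electronic reaction energy at B3LYP-D3(BJ)/def2-SVP.

The 3-nitrophenyl member has a reaction energy of -18.1 kcal/mol in the gas phase, the propyl member one of -16.5 kcal/mol; the 3-nitrophenyl member's reaction energy is the lower of the two, by 1.6 kcal/mol.

In a conductor-like polarizable continuum model of toluene the reaction energy of the 3-nitrophenyl member is -21.0 kcal/mol and that of the propyl member -20.3 kcal/mol; with a difference of 0.7 kcal/mol no lower member is named.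

Subtracting the 3-nitrophenyl member's reaction energy from the propyl member's gives the energy of a formal exchange: the propyl member's reaction forwards, the 3-nitrophenyl member's backwards.

From the gas phase to the conductor-like model of toluene, -2.9 kcal/mol is the shift of the 3-nitrophenyl member's reaction energy and -3.8 kcal/mol that of the propyl member's; with its sign, the difference is +1.6 kcal/mol before and +0.7 kcal/mol after the change, 0.9 kcal/mol apart.

Within the class (217 counted pairs from 176 reactions), the median sizes are 3.1 kcal/mol for the shift of a reaction energy and 0.2 kcal/mol for the change of a difference; in eight pairs out of ten the change stays at 0.4 kcal/mol or less; of 57 pairs with a lower member in the gas phase, that member is still the lower in the conductor-like model of toluene in 47, the other one in none, and the call is too close in 10; this pair is part of that count.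

If the pair is a new one of this class, take the difference as it stands in the gas phase and use that value in the conductor-like model of toluene: eight pairs out of ten stay within 0.4 kcal/mol; of the 57 ranked pairs the ranking survives in 47; the 0.2 kcal/mol of a difference compares with 3.1 kcal/mol for a reaction energy on its own: at least double; the counts compare one setting with the other and give no verdict on the continuum model.

Held against that rule, this pair's difference changes by 0.9 kcal/mol, outside the rule's 0.4 kcal/mol; and a ranking is possible in the gas phase (the 3-nitrophenyl member lower) but not in the conductor-like model of toluene.

How often such an estimate holds was counted on some computed cases of the class; for further cases it may hold less often.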